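In `C1CC1[C:8]#[CH:1].C[S:2][OH:7]>>C[S@@:2](/[CH:1]=[CH:8]/C1CC1)=[O:7]`, two bonds have to be made and one has to be broken: C8-H7 forms, C1-S2 forms, and O7-H7 breaks. The hydrogen H7 leaves oxygen O7 for C8, the alkyne carbon that carries the three-membered ring, and sulfur S2 takes the terminal carbon C1. O7 stays on S2, with S2-O7 going from a single to a double bond, and C1 and C8 end up joined by a double bond in the drawn product. The methyl group on S2 and the ring on C8 stay as drawn.

The step drawn here, read from left to right, is a syn addition of a sulfenic acid to an alkyne over five centres, giving the vinyl sulfoxide.

Where does the saddle point of this step come from? The saddle point and the minima on both sides were optimised at B3LYP-D3(BJ)/def2-SVP in the gas phase, and each other level here is a single point on those geometries. Three questions are open: how high the barrier stands at each level, what the reaction energy comes to at each level, and how far each single point stands from the geometry's own level.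

How high is the barrier at the geometry's own level? For the energies, what follows is electronic energy at B3LYP-D3(BJ)/def2-SVP in the gas phase, with each barrier counted from the separated molecules, wherever nothing else is named. The step faces an 8.9 kcal/mol barrier in electronic energy above the separated molecules at B3LYP-D3(BJ)/def2-SVP in the gas phase.

What do the single points give for that saddle point? One of them has a 17.5 kcal/mol barrier in electronic energy above the separated molecules at M06-2X/6-311+G(d,p)//B3LYP-D3(BJ)/def2-SVP in the gas phase. The other one, with its own basis set, has a 14.4 kcal/mol barrier in electronic energy above the separated molecules at M06-2X/6-31G(d)//B3LYP-D3(BJ)/def2-SVP in the gas phase.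

What about the two ends of the step? At the geometry's own level, the calculation arrives at a reaction energy that comes to -26.6 kcal/mol in electronic energy between the separate, relaxed molecules of the two sides at B3LYP-D3(BJ)/def2-SVP in the gas phase. The single points then give a reaction energy that comes to -20.6 kcal/mol in electronic energy between the separate, relaxed molecules of the two sides at M06-2X/6-311+G(d,p)//B3LYP-D3(BJ)/def2-SVP in the gas phase. The remaining level has a reaction energy that comes to -26.5 kcal/mol in electronic energy between the separate, relaxed molecules of the two sides at M06-2X/6-31G(d)//B3LYP-D3(BJ)/def2-SVP in the gas phase.

How far, then, does each barrier stand from the one at the geometry's own level? Taking the levels in the same order, in electronic energy in the gas phase, the change from B3LYP-D3(BJ)/def2-SVP to M06-2X/6-311+G(d,p)//B3LYP-D3(BJ)/def2-SVP raises the barrier, counted from the separated molecules, by 8.6 kcal/mol. For the remaining level, in electronic energy in the gas phase, the change from B3LYP-D3(BJ)/def2-SVP to M06-2X/6-31G(d)//B3LYP-D3(BJ)/def2-SVP raises the barrier, counted from the separated molecules, by 5.5 kcal/mol. Outside that comparison, ωB97M-V/def2-TZVP, which benchmarks usually find more accurate, gives this step a barrier of 14.5 kcal/mol and a reaction energy of -31.6 kcal/mol on the same geometries.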